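The bonds to be made and broken here carry their atom labels in `COc1ccc([CH:3]=[N+:1]=[N-:8])cc1.C[C:7]#[C:2]Br>>COc1ccc([C@H:3]2[N:1]=[N:8][C:7](C)=[C:2]2Br)cc1`. The step drawn here, read from left to right, is a 1,3-dipolar cycloaddition of a diazo compound to an alkyne. Two bonds form, C3-C2 and N8-C7, and neither partner gives up an atom or a group.

The diazo compound is `COc1ccc([CH:3]=[N+:1]=[N-:8])cc1`. Its reacting chain runs C3, N1, N8: C3 is drawn double-bonded to N1, and N1 double-bonded to N8, with a formal plus charge on N1 and a formal minus charge on N8. C3 is the carbon end of this chain. It bears one hydrogen and a benzene ring, and that ring carries a methoxy group para to C3. N8 is the terminal nitrogen and bears no substituent.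

The alkyne is `C[C:7]#[C:2]Br`. Its triple bond joins C2 and C7; C2 bears the bromine and C7 bears the methyl group.

The new bond C3-C2 joins the diazo carbon to the bromine-bearing alkyne carbon. The new bond N8-C7 joins the terminal nitrogen to the methyl-bearing alkyne carbon. C3-N1 drops to a single bond, and C2-C7 drops to a double bond. N1-N8 is drawn as a double bond on both sides of the arrow.

The product `COc1ccc([C@H:3]2[N:1]=[N:8][C:7](C)=[C:2]2Br)cc1` has a new five-membered ring of C3, N1, N8, C7 and C2, and it carries no formal charges. C3 now bears four different groups and is drawn as a stereocentre, while the bromine stays on C2 and the methyl group on C7.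

Both barriers are electronic energies in the gas phase, counted from the separated molecules, on geometries from B3LYP-D3(BJ)/def2-SVP. -8.6 kcal/mol: by so much this step's barrier moves from B3LYP/def2-SVP, 19.9 kcal/mol, to B3LYP-D3(BJ)/def2-SVP, 11.3 kcal/mol. For that change the class's median is -7.9 kcal/mol over 226 steps computed alike; eight of ten lie between -9.7 kcal/mol and -6.2 kcal/mol; this step lies inside that span. In eight of ten or more of these steps the class's median, added to the barrier at B3LYP/def2-SVP, gave the barrier at B3LYP-D3(BJ)/def2-SVP to within 1.8 kcal/mol: on a next step of the class computed alike allow for that much. This step's own sum, 12.0 kcal/mol, misses its barrier at B3LYP-D3(BJ)/def2-SVP by 0.7 kcal/mol: within the allowance.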